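We begin at the reactant end of the path, before any bond has started to change. The reaction as drawn is `[F:7][C:8][F:2].CC(C)(c1ccccc1F)[C:1]#[CH:4]>>CC(C)(c1ccccc1F)[C:1]1=[CH:4][C@@:8]1([F:7])[F:2]`. As drawn, from left to right, this step is an addition of a singlet carbene to an alkyne (a cyclopropene forms).

What do you have in front of you at that end? Two separate molecules. One is `[F:7][C:8][F:2]`, a single carbon, C8, carrying two fluorines, F7 and F2. Count the bonds at C8: you find two, both to fluorine, and C8 carries no hydrogen. The other molecule is `[CH:4]#[C:1]C(C)(C)c1ccccc1F`. Its triple bond joins C1 and C4.

Now look at what sits on those two carbons. C4 stands at the end of the chain and carries one hydrogen. C1 carries a quaternary carbon, which in turn bears two methyl groups and a fluorophenyl ring. Where is the fluorine of that ring? It sits on the ring carbon next to the one attached to the quaternary carbon. C1 itself has no hydrogen, and its neighbour holds three carbon groups besides C1.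

What must change to reach the product, `CC(C)([C:1]1=[CH:4][C:8]1([F:7])[F:2])c1ccccc1F`? Two bonds form, and both of them involve C8: C8-C4 is one new bond, C8-C1 the other. C4-C1, a triple bond in the alkyne, stands as a double bond in the product. Does anything leave? No: in the drawn structures no bond breaks. F7 and F2 both stay on C8, the hydrogen stays on C4, and the quaternary carbon stays on C1.

The product holds a ring of three carbons. Its members are C1, C4 and C8, and C8 now has four bonds: two to fluorine, one to C1 and one to C4. The two new bonds end at two unlike carbons, one bearing the hydrogen and the other the quaternary carbon.

With two bonds forming at C8, where between the two ends of the path does the saddle point lie, and how far have those bonds come there?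

How far a bond has come means the share that it has made of its change in Wiberg bond order between the path's two ends; energies are electronic, at B3LYP-D3(BJ)/def2-SVP, in the gas phase, counted from the complex of the two partners. 8.8 kcal/mol is the barrier, -53.5 kcal/mol the reaction energy. The saddle point has C8-C4 at 2.53 Å (bond order 0.35) and C8-C1 at 1.96 Å (bond order 0.41). On the mean the two forming bonds have come 36% of their way at the saddle point; the 83 steps of its class computed alike show a median of 25%, eight of ten between 19% and 36%: this step lies at the upper edge of that span, within a point of its end. Of these steps the half with a reaction energy of -66.5 kcal/mol or under has its saddle points at a median of 25%, the other half at 28%: in this class the bonds have come less far at the saddle points of the more downhill steps; this step is of the less downhill half. Three classes computed alike, in the order of their median reaction energies, each with that median and with the median of how far the bonds have come at its saddle points: this step's own class, 83 steps: -66.5 kcal/mol, 25%; 148 steps of the kind a transfer of two hydrogens from an amine borane to a carbonyl group: -16.1 kcal/mol, 38%; 30 steps of the kind a four-centre elimination of a hydrogen halide: +14.2 kcal/mol, 50%. In this step's class the bonds have come within 11 points of the class's median in eight of ten or more of the steps: so much to allow for on a next step of the class; less far the more downhill that next step is.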